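Start with what sits on the reacting atoms in this drawing: `COC(=O)[C:7](C)=[N+:9]=[N-:4].CC/[CH:2]=[N:8]/C>>CC[C@H:2]1[C@@:7](C)(C(=O)OC)[N:9]=[N:4][N:8]1C`. C7 carries a methyl group and the ester group, and it is joined to N9, which is joined in turn to the end nitrogen N4. C2 carries an ethyl group and a hydrogen and has a double bond to N8, and N8 carries a methyl group.

As drawn, from left to right, this step is a 1,3-dipolar cycloaddition of a diazo compound to an imine.

Partner A is `COC(=O)[C:7](C)=[N+:9]=[N-:4]`, which bears N4, C7 and N9, and partner B is `CC/[CH:2]=[N:8]/C`, which bears C2 and N8. Two bonds form, C7-C2 and N4-N8, so a ring of five atoms closes through C2, C7, N9, N4 and N8. C7-N9 drops to a single bond, and so does C2-N8. Three things are open from the drawing alone: what the new bonds look like at the saddle point, which partner gives electrons, and what the whole step costs.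

Take the geometry to begin with. The optimised structure has lengths of 2.10 Å for C7-C2 and 2.05 Å for N4-N8 at the transition state. In the finished ring the same two bonds are C7-C2 at 1.56 Å at the product end of the path and N4-N8 at 1.36 Å.

Charges are IAO charges and bond orders are Wiberg bond orders in the IAO basis, at B3LYP-D3(BJ)/def2-SVP. How far has each new bond come at the saddle point? C7-C2 has covered 48% of the way to its product bond order at the transition state, and N4-N8 has covered 34% of the way to its product bond order. The bonds present from the start stand at C7-N9 with a bond order of 1.11, C2-N8 with a bond order of 1.45 and N9-N4 with a bond order of 2.30. Where does this place the structure on the path? The two forming bonds have made 41% of their change in bond order on average, and the saddle point is central. The path runs in one stage.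

Which way does charge move? Partner A has given up 0.08 e of charge at the transition state, and partner B has taken up 0.08 e of charge at the transition state.

Now the energy. Unless something else is named, barriers are counted from the separated molecules and given in electronic energy with zero-point energy, in the gas phase, at ωB97M-V/def2-TZVP//B3LYP-D3(BJ)/def2-SVP. How high is the climb? The calculation gives a 24.5 kcal/mol barrier at ωB97M-V/def2-TZVP//B3LYP-D3(BJ)/def2-SVP in the gas phase, in electronic energy with zero-point energy, above the separated molecules. And what does it take to bend each partner into shape? The electronic distortion energy of partner A at B3LYP-D3(BJ)/def2-SVP in the gas phase, 29.1 kcal/mol, is larger than that of partner B, 14.0 kcal/mol. The 29.1 kcal/mol of electronic energy to distort partner A, the 14.0 kcal/mol of electronic energy to distort partner B and the electronic interaction energy of -23.1 kcal/mol between them add up to the barrier of 20.0 kcal/mol in electronic energy above the separated molecules at B3LYP-D3(BJ)/def2-SVP in the gas phase.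

Where does the step end? The two sides of the drawing are separated by a -17.7 kcal/mol reaction energy at ωB97M-V/def2-TZVP//B3LYP-D3(BJ)/def2-SVP in the gas phase, in electronic energy with zero-point energy, between the separate, relaxed molecules of the two sides.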